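Two bonds have to be made in `Fc1c(F)c(F)c([C:1]#[N+:5][S-:9])c(F)c1F.CC(C)(C)[C:6]#[CH:7]>>CC(C)(C)[c:6]1[c:1](-c2c(F)c(F)c(F)c(F)c2F)[n:5][s:9][cH:7]1`: C1-C6 and S9-C7.

The step drawn here, read from left to right, is a 1,3-dipolar cycloaddition of a nitrile sulfide to an alkyne.

Let us read the left side slowly. C1 carries the pentafluorophenyl group and is joined to N5 by a triple bond, with S9 at the end of that chain. In the other molecule, C6 carries the tert-butyl group and is joined by a triple bond to C7, which holds a hydrogen. On the right, C1, N5, S9, C7 and C6 make up a ring of five atoms.

We take the saddle point and the minima on both sides from B3LYP-D3(BJ)/def2-SVP, and every other level we bring in is a single point on those geometries. How high is the barrier at the geometry's own level? What does each other level give for this saddle point? And what does each give for the reaction energy?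

Before we write a number on the board, what follows is electronic energy at B3LYP-D3(BJ)/def2-SVP in the gas phase wherever nothing else is named, with each barrier counted from the separated molecules. We start the column with a 10.2 kcal/mol barrier in electronic energy above the separated molecules at B3LYP-D3(BJ)/def2-SVP in the gas phase. Now the other levels, one at a time, on these same structures. The next line carries a 9.8 kcal/mol barrier in electronic energy above the separated molecules at PBE0-D3(BJ)/def2-SVP//B3LYP-D3(BJ)/def2-SVP in the gas phase. Below it we write a 13.6 kcal/mol barrier in electronic energy above the separated molecules at ωB97M-V/def2-TZVP//B3LYP-D3(BJ)/def2-SVP in the gas phase. Then comes a 13.0 kcal/mol barrier in electronic energy above the separated molecules at ωB97X-D/def2-SVP//B3LYP-D3(BJ)/def2-SVP in the gas phase. The column ends with a 14.8 kcal/mol barrier in electronic energy above the separated molecules at ωB97X-D/6-311+G(d,p)//B3LYP-D3(BJ)/def2-SVP in the gas phase.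

Now the two ends of the path, in a second column beside the first. It opens with a reaction energy of -78.9 kcal/mol in electronic energy between the separate, relaxed molecules of the two sides at B3LYP-D3(BJ)/def2-SVP in the gas phase. On the next line we have a reaction energy of -89.5 kcal/mol in electronic energy between the separate, relaxed molecules of the two sides at PBE0-D3(BJ)/def2-SVP//B3LYP-D3(BJ)/def2-SVP in the gas phase. Below that stands a reaction energy of -87.7 kcal/mol in electronic energy between the separate, relaxed molecules of the two sides at ωB97M-V/def2-TZVP//B3LYP-D3(BJ)/def2-SVP in the gas phase. We add a reaction energy of -87.7 kcal/mol in electronic energy between the separate, relaxed molecules of the two sides at ωB97X-D/def2-SVP//B3LYP-D3(BJ)/def2-SVP in the gas phase. The final line holds a reaction energy of -84.5 kcal/mol in electronic energy between the separate, relaxed molecules of the two sides at ωB97X-D/6-311+G(d,p)//B3LYP-D3(BJ)/def2-SVP in the gas phase.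

With both columns up, we go back to the barriers and hold each one against the entry at the top, in the same order as before. Starting on the second line, set against B3LYP-D3(BJ)/def2-SVP, PBE0-D3(BJ)/def2-SVP//B3LYP-D3(BJ)/def2-SVP moves the barrier, counted from the separated molecules, by 0.4 kcal/mol, which counts as about the same, both in electronic energy in the gas phase. On the line below, set against B3LYP-D3(BJ)/def2-SVP, ωB97M-V/def2-TZVP//B3LYP-D3(BJ)/def2-SVP raises the barrier, counted from the separated molecules, by 3.4 kcal/mol, both in electronic energy in the gas phase. Moving down the board, set against B3LYP-D3(BJ)/def2-SVP, ωB97X-D/def2-SVP//B3LYP-D3(BJ)/def2-SVP raises the barrier, counted from the separated molecules, by 2.8 kcal/mol, both in electronic energy in the gas phase. And at the foot of the column, set against B3LYP-D3(BJ)/def2-SVP, ωB97X-D/6-311+G(d,p)//B3LYP-D3(BJ)/def2-SVP raises the barrier, counted from the separated molecules, by 4.6 kcal/mol, both in electronic energy in the gas phase.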